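Look at the drawing and at what sits on the reacting atoms: `COc1cccc([C:5](=[CH2:6])[CH2:7][S@+:1](C)[CH2-:2])c1>>COc1cccc([C:5]([CH2:6][CH2:2][S:1]C)=[CH2:7])c1`. As drawn, from left to right, this step is a [2,3]-sigmatropic rearrangement of an allylic sulfonium or ammonium ylide. What do you see at sulfur? S1 carries a formal positive charge and three carbons: a methyl group, C7 and C2. C2 is a methylene carbon with a formal negative charge, and S1 is its one neighbour beyond hydrogen. And C7? It is a methylene carbon joined to C5. C5 bears a benzene ring with a methoxy group meta to C5, and it holds the double bond to C6, a terminal methylene carbon. Which bonds change? C6-C2 forms and C7-S1 breaks. C5-C7 rises to a double bond, and C6-C5 drops to a single bond. At the saddle point the reacting atoms make a ring of five atoms. What is new in the product? C2 is now a methylene link between C6 and S1, S1 is a neutral sulfur bearing C2 and the methyl group, and C7 is the terminal methylene carbon on C5. Harmonic frequencies, geometries and energies all come from B3LYP-D3(BJ)/def2-SVP, gas phase; both barriers are heights above the reactant at its lowest located minimum; throughout this class one molecule passes through the saddle point. The zero-point energy is the vibrational energy left at absolute zero; the saddle point's share less the starting point's is added to the electronic barrier. A correction of -0.6 kcal/mol leads from this step's barrier of 2.9 kcal/mol in electronic energy to 2.3 kcal/mol with zero-point energy. A median correction of -0.9 kcal/mol comes from 67 counted steps of the class; the range -1.5 kcal/mol to -0.6 kcal/mol covers four of five; the step told here lies at the upper end of that range. Take 0.9 kcal/mol off a further step's electronic barrier to estimate its barrier with zero-point energy; of the class's counted steps at least four in five lay within the margin, 0.6 kcal/mol. Tried on this step: 2.9 kcal/mol with 0.9 kcal/mol taken off comes to 2.0 kcal/mol; the calculation gives 2.3 kcal/mol: 0.3 kcal/mol off, inside the margin.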